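`C[C:9]([CH3:10])=[C:6](C)[CH-:2][N+:1]#[C:5]c1cccc(Cl)c1`

Take the reactant as drawn and read along its chain, starting at the aromatic end. C5 carries a chlorophenyl ring, with the chlorine meta to C5, and it is triple-bonded to N1, which bears a formal plus charge. Next to N1 stands C2, with one hydrogen and a formal minus charge. C2 is bonded to C6, which bears a methyl group and is double-bonded to C9. C9 carries two methyl groups. Pick out one of them: its carbon is C10, and one of the hydrogens on it is H10. Keep your finger on that hydrogen, and now read the whole reaction: `C[C:9]([CH3:10])=[C:6](C)[CH-:2][N+:1]#[C:5]c1cccc(Cl)c1>>C[C:9](=[CH2:10])/[C:6](C)=[CH:2]\[N:1]=[CH:5]\c1cccc(Cl)c1`.

As drawn, from left to right, this step is a [1,6] shift of hydrogen from a methyl group, cis to the dipole on the far carbon of the vinyl group, to the nitrile carbon of a C-vinyl nitrile ylide, giving a 2-azatriene.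

Compare the two sides of the drawing. H10 sits on C10 on the left and on C5 on the right, so H10-C5 forms and H10-C10 breaks. Along the chain, C10-C9 rises to a double bond, C6-C2 rises to a double bond, C9-C6 drops to a single bond, and N1-C5 drops from a triple to a double bond. The carbon and nitrogen skeleton keeps its connections from one side to the other. On the right, you can see that C10 has become a methylene end on C9, which still bears its other methyl group. C6 keeps its methyl group too, C2 keeps its one hydrogen, and C5 now bears the former H10 beside the chlorophenyl ring. The formal charges on N1 and C2 are gone, and the ring and its chlorine are drawn alike on both sides.

Now two conventions for the numbers. What follows is electronic energy at B3LYP-D3(BJ)/def2-SVP in the gas phase, with each barrier counted from the minimum at the reactant end of the path, wherever nothing else is named. Also, the bond orders are of Wiberg's kind, in the IAO basis.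

Follow H10 now, with its two partners C10 and C5: The point at 2% of the stretch of the path in which the bonds change has an electronic energy at B3LYP-D3(BJ)/def2-SVP in the gas phase of 4.3 kcal/mol above the minimum at the reactant end of the path, with 2.09 Å for H10-C5 (bond order 0.05), 1.12 Å for H10-C10 (0.89).

Where does the transition state lie? The transition state is reached at 58% of the stretch of the path in which the bonds change.

And how far have the two bonds moved there, going by bond order? The two forming and breaking bonds have made 39% of their change in bond order at the transition state, on average: by that measure (under 40% early, over 60% late) it is early; where it lies on the way, in per cent of the stretch, is another measure.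

How high is the barrier at that transition state? The calculation gives a 9.0 kcal/mol barrier at B3LYP-D3(BJ)/def2-SVP in the gas phase, in electronic energy, above the minimum at the reactant end of the path. Beside it stands a 13.2 kcal/mol barrier at ωB97M-V/def2-TZVP//B3LYP-D3(BJ)/def2-SVP in the gas phase, in electronic energy, above the minimum at the reactant end of the path.

Look once more at H10 and its partners C5 and C10: The point at 58% of the stretch of the path in which the bonds change has an electronic energy at B3LYP-D3(BJ)/def2-SVP in the gas phase of 9.0 kcal/mol above the minimum at the reactant end of the path, with 1.47 Å for H10-C5 (bond order 0.36), 1.28 Å for H10-C10 (0.57).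

From the point at 58% of that stretch the energy has 31.1 kcal/mol yet to fall to the minimum at the product end of the path. The step as drawn comes with a reaction energy of -22.1 kcal/mol at B3LYP-D3(BJ)/def2-SVP in the gas phase, in electronic energy, between the minima at the two ends of the path.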